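Start with what is drawn on the page. The cyanomethyl member, `C[Si:3](C)(C)[C:2](CC#N)=[O:4]>>C[Si:3](C)(C)[O:4][C:2]CC#N`, has Si3 carrying three methyl groups and sitting on the carbonyl carbon C2, and C2 also holds a methylene that bears the cyano group. The 3-cyanophenyl member, `C[Si:3](C)(C)[C:2](c1cccc(C#N)c1)=[O:4]>>C[Si:3](C)(C)[O:4][C:2]c1cccc(C#N)c1`, keeps the silyl group and the carbonyl and swaps one thing: a benzene ring stands directly on C2, with its cyano group at the meta position. The change therefore sits on a reacting atom. In both members Si3-O4 forms, Si3-C2 breaks and C2-O4 drops to a single bond, which leaves C2 as a carbene centre bonded to O4 and its one remaining group.

From these structures the forecaster reasoned that whatever helps the carbene growing at C2 would ease the shift. It expected the ring of the 3-cyanophenyl member to feed electrons into the orbital emptying on C2. The forecaster thought the meta cyano group would dampen that help only slightly. The methylene of the cyanomethyl member should give weak support, and its nearby cyano group should make C2 still less comfortable. The forecaster concluded that the 3-cyanophenyl member would have the lower barrier, with a gap of the size that separates an aryl-type from an alkyl-type carbene.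

Barriers are counted from the reactant at its lowest located minimum; unless something else is named they are given in electronic energy, in the gas phase, at ωB97M-V/def2-TZVP//B3LYP-D3(BJ)/def2-SVP. The blind forecast that the 3-cyanophenyl member would have the lower barrier holds: the barrier in electronic energy above the reactant at its lowest located minimum at ωB97M-V/def2-TZVP//B3LYP-D3(BJ)/def2-SVP in the gas phase for the cyanomethyl member, 33.0 kcal/mol, is higher than that for the 3-cyanophenyl member, 29.5 kcal/mol. From one member to the other, the barrier in electronic energy above the reactant at its lowest located minimum at ωB97M-V/def2-TZVP//B3LYP-D3(BJ)/def2-SVP in the gas phase of the cyanomethyl member lies 3.5 kcal/mol above that of the 3-cyanophenyl member. As to the size of that gap, the blind forecast of 4.0 kcal/mol for the gap by which the 3-cyanophenyl member would lie below the other, both barriers taken in electronic energy above the reactant at its lowest located minimum at ωB97M-V/def2-TZVP//B3LYP-D3(BJ)/def2-SVP in the gas phase, came out 0.5 kcal/mol too large, which counts as a hit.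

Now for the transition states themselves. Bond orders are Wiberg bond orders in the IAO basis and charges are IAO charges, at B3LYP-D3(BJ)/def2-SVP. How far have Si3-C2, the bond on the changed atom, and then Si3-O4 come in each member? The two members are about the same in the share of its change in bond order that Si3-O4 has made, the share of its change in bond order that Si3-C2 has made and the charge on Si3, all at the transition state. On the position along the path, the transition state is central in both members.

The changed atom is the next place to look. On C2 itself, the charge on C2 at the transition state of the cyanomethyl member, 0.06 e, is more positive than that at the transition state of the 3-cyanophenyl member, 0.02 e. The oxygen end of the carbon-oxygen bond shows -0.44 e on O4 at the transition state of the cyanomethyl member, beside -0.46 e on O4 at the transition state of the 3-cyanophenyl member.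

At the end of the step, with the carbene in hand, the reaction energy in electronic energy between the separate, relaxed molecules of the two sides at ωB97M-V/def2-TZVP//B3LYP-D3(BJ)/def2-SVP in the gas phase for the 3-cyanophenyl member, 21.7 kcal/mol, is lower than that for the cyanomethyl member, 24.3 kcal/mol. Taken with the method that built the geometries, the barrier in electronic energy above the reactant at its lowest located minimum at B3LYP-D3(BJ)/def2-SVP in the gas phase for the 3-cyanophenyl member, 36.2 kcal/mol, is lower than that for the cyanomethyl member, 39.9 kcal/mol.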